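Which bonds have to be made and broken in `N#CC[C:1]#[CH:9].C[BH:3]C>>C[B:3](C)/[CH:9]=[CH:1]/CC#N`? Read the labels and you have your answer: C9-B3 forms, C1-H3 forms, and B3-H3 breaks. That gives you two new bonds and one lost, and the atoms involved are B3, H3, C1 and C9. On the left you have two neutral molecules. The alkyne `[CH:9]#[C:1]CC#N` holds the triple bond between C1 and C9, and the borane `C[BH:3]C` holds B3 with H3 on it. On the right you have one neutral molecule, `CB(C)/C=C/CC#N`.

As drawn, from left to right, this step is a hydroboration of an alkyne by a free monomeric borane, boron and hydrogen adding to one side over four centres.

What sits at each reacting atom? Start with C9, the end carbon of the alkyne: besides C1, it carries one hydrogen of its own. Now take C1, the inner alkyne carbon: it carries a methylene group, and that methylene group carries the cyano group. So the cyano group stands one carbon away from C1 and is bonded to neither reacting carbon. And at B3? You find two methyl groups beside H3.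

Where does each atom go? B3 goes to C9, the end carbon, and H3 goes to C1, the carbon with the methylene group. Now count the groups in the product. C9 carries B3 and its own hydrogen. C1 carries the former H3 and the methylene group. B3 keeps both methyl groups and has C9 in place of H3. What happens to the link between the two carbons? C9-C1 is drawn as a triple bond on the left and as a double bond on the right. Look across that double bond as drawn, and you see B3 and the methylene group on opposite sides, which places B3 and H3 on the same side. The cyano group is drawn alike on both sides of the arrow, and so are the two methyl groups.

A bond's progress is the share made of its change in Wiberg bond order from end to end of the path; the energies, electronic, in the gas phase, at B3LYP-D3(BJ)/def2-SVP, count from the complex of the two partners. This step's barrier is 6.1 kcal/mol and its reaction energy -53.4 kcal/mol. The saddle point has C9-B3 at 1.79 Å (bond order 0.52), C1-H3 at 1.87 Å (bond order 0.11) and B3-H3 at 1.25 Å (bond order 0.77). The 92 steps of its class, computed alike, have a median of 28% for how far the three forming and breaking bonds have come at the saddle point, and eight of ten lie between 21% and 34%; here it is 27% on the mean: this step lies inside that span. Of these steps the half with a reaction energy of -48.9 kcal/mol or under has its saddle points at a median of 26%, the other half at 29%: 3 points apart, the more downhill half the less far along, but step by step the tie is weak (a correlation of +0.27 between reaction energy and progress; under +0.50): in this class the two halves do not part clearly; this step is of the more downhill half. Three classes computed alike, in the order of their median reaction energies, each with that median and with the median of how far the bonds have come at its saddle points: this step's own class, 92 steps: -48.9 kcal/mol, 28%; 72 steps of the kind a 1,3-dipolar cycloaddition of a nitrone to an imine: -11.8 kcal/mol, 44%; 70 steps of the kind a sulfoxide syn elimination: +1.4 kcal/mol, 50%. In this step's class the bonds have come within 7 points of the class's median in eight of ten or more of the steps: so much to allow for on a next step of the class. At the more reliable ωB97M-V/def2-TZVP the median reaction energy for the sulfoxide syn elimination would be about +10 kcal/mol in place of +1.4 kcal/mol.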